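What happens to the silicon in `O=[N+]([O-])/[CH:5]=[CH:9]/[CH2:2][SiH3:1]>>O=[N+]([O-])[C@H:5]([CH:9]=[CH2:2])[SiH3:1]`, and what does the move cost?

Begin with the bonds: Si1-C5 forms and Si1-C2 breaks. The step drawn here, read from left to right, is a 1,3-silyl shift of an allylsilane. Now read the drawing around those atoms. In the reactant, C2 is a methylene carbon bearing the silyl group, and C5 bears the nitro group and is doubly bonded to C9. In the product, C5 bears both groups. C2-C9 rises to a double bond and C9-C5 drops to a single bond. So three carbons take part, and silicon travels from one end of that chain to the other.

Two questions are open. How far does Si1 stand from each carbon at the saddle point? And does Si1-C2 give way at the same pace as Si1-C5 builds up, or does one bond run ahead?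

The saddle point, with a single imaginary frequency of 352i cm-1, has Si1-C5 at 2.36 Å and Si1-C2 at 2.44 Å at the transition state. For scale, compare Si1-C2 at 1.91 Å at the reactant end of the path and Si1-C5 at 1.93 Å at the product end of the path.

The second question needs bond orders, and charges are IAO charges and bond orders are Wiberg bond orders in the IAO basis, at B3LYP-D3(BJ)/def2-SVP. Si1-C2 has covered 78% of the way to its product bond order at the transition state, while Si1-C5 has covered 24% of the way to its product bond order. Along the path Si1-C2 changes before Si1-C5, and along the path the bonds change in one stage. As for its position, the saddle point is central, and on average the two forming and breaking bonds stand at 51% of their change in bond order at the transition state.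

What about the charges on the two carbons that trade the silicon? The reactant has C2 with a charge of -0.51 e at the reactant end of the path and C5 with a charge of -0.13 e. The saddle point has C2 with a charge of -0.35 e at the transition state and C5 with a charge of -0.25 e.

Now you can ask about the cost. What follows is electronic energy at ωB97M-V/def2-TZVP on geometries from B3LYP-D3(BJ)/def2-SVP in the gas phase wherever nothing else is named, with each barrier counted from the reactant at its lowest located minimum. The calculation gives a barrier of 43.5 kcal/mol in electronic energy above the reactant at its lowest located minimum at ωB97M-V/def2-TZVP//B3LYP-D3(BJ)/def2-SVP in the gas phase. And where does the step end? It ends with a reaction energy in electronic energy between the separate, relaxed molecules of the two sides at ωB97M-V/def2-TZVP//B3LYP-D3(BJ)/def2-SVP in the gas phase that comes to 3.3 kcal/mol.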